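Start with the groups at the reacting atoms, as drawn in `C[NH:3][NH:1][C:4](N)(N)[CH3:9]>>C/[N:3]=[NH+:1]/[C-:4](N)N.[CH4:9]`.

A carbon-hydrogen bond forms, a carbon-carbon bond breaks, a hydrogen-nitrogen bond breaks and a nitrogen-nitrogen single bond becomes a double bond: this pattern the step shares with the other members of its class, steps that start from one molecule, all from a public data set, all recomputed at one level.

Membership goes by the changing bonds and by which of them share an atom, not by what else the molecule bears; the largest member has 10 non-hydrogen atoms.

The reactant is a single open-chain molecule with no ring and no formal charge. At one end stands N3, which bears a methyl group, the hydrogen H3 and a single bond to N1. N1 bears one hydrogen of its own and links N3 to C4. C4 is a saturated carbon with four single bonds: to N1, to two unsubstituted amino groups and to the methyl carbon C9. That makes two methyl groups in the drawing; the one that reacts is C9 on C4, and the one on N3 carries no label. Three atoms, C4, N1 and N3, stand between C9 and H3 along the chain.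

C4-C9 breaks and N3-H3 breaks. C9-H3 is the new bond, and C9 with its four hydrogens comes away as methane. In the other product a double bond joins N3 and N1: N3 bears its methyl group and no hydrogen, N1 bears its hydrogen and a formal positive charge, and C4, now with three bonds, to N1 and the two amino groups, bears a formal negative charge.

In this class one molecule passes through the saddle point; level, geometries and harmonic frequencies: B3LYP-D3(BJ)/def2-SVP; an ideal gas, 298.15 K, 1 atm; barriers count from the minimum at the reactant end of the path.

Zero-point energy, thermal enthalpy and entropy all change on the way up; the first two changes, and minus the temperature times the third, make the electronic barrier a free energy of activation.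

For this step the calculation gives 53.3 kcal/mol in electronic energy and 47.4 kcal/mol in free energy: its correction is -5.9 kcal/mol.

By itself the entropy term is -0.7 kcal/mol: on one molecule's way to the saddle point, translation and nearly all rotation stay as they were.

51 steps counted for the class: a median correction of -5.5 kcal/mol, four in five between -6.5 kcal/mol and -4.6 kcal/mol; this step's correction lies inside that range.

On a further step of the class take 5.5 kcal/mol off the electronic barrier and keep a margin of 1.0 kcal/mol: that held in at least four of five counted steps.

What the median correction gives here, 47.8 kcal/mol, misses the computed 47.4 kcal/mol by 0.4 kcal/mol: inside the margin. This step's electronic barrier is better taken from ωB97M-V/def2-TZVP, which on the same geometries gives 61.4 kcal/mol.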